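The first thought on seeing the structures concerns the two ends of the triple bond in `[CH2:3]=[N+:7]=[N-:8].C[C:6]#[C:5]C(F)F>>C[C:6]1=[C:5](C(F)F)[N:8]=[N:7][CH2:3]1`: C5 bears the difluoromethyl group and C6 bears the methyl group. The step drawn here, read from left to right, is a 1,3-dipolar cycloaddition of a diazo compound to an alkyne. Partner A is `[CH2:3]=[N+:7]=[N-:8]`, which bears C3, N7 and N8, and partner B is `C[C:6]#[C:5]C(F)F`, which bears C5 and C6. C3 is the carbon end of partner A and is joined to N7, while N8 is the terminal nitrogen. C3-C6 and N8-C5 form, C3-N7 drops to a single bond, and C6-C5 drops to a double bond. The product has a five-membered ring, with a double bond between N7 and N8 and another between C5 and C6.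

The forecaster reasoned that the difluoromethyl group would draw electron density from C5 and make partner B an acceptor. The forecaster expected the main interaction to run from the high-lying filled orbital of partner A into the empty orbital of partner B. The largest coefficients of these orbitals should lie on C3 and C6. That interaction should make this path somewhat easier than the path of an unactivated alkyne. The methyl group on C6 was thought to offset part of this activation by weak donation. The forecaster also argued that a stiff triple bond would resist the bending that its linear geometry must undergo. The forecaster judged that an estimate of the barrier above the complex should rest on the balance of these effects.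

The two forming distances were expected to differ. The forecaster reasoned that C3 should be the strong nucleophilic end and that C6 should be the more electrophilic alkyne carbon. The forecaster expected N8 to be the weaker nucleophilic end. The forecaster thought that the difluoromethyl group would also hinder the approach to C5. The forecaster therefore expected a shorter distance at C3-C6 than at N8-C5. The forecaster assumed a strongly exergonic step and concluded that the transition state should lie early on the path.

The computed path comes next. The setting, unless another is named: free energy (harmonic, 1 M), ωB97M-V/def2-TZVP//B3LYP-D3(BJ)/def2-SVP, the gas phase, with a barrier measured from the complex of the two partners. Along the path the bonds change in one stage, and the saddle point has a single imaginary frequency of 436i cm-1. Turning to the frontier orbitals, partner A has the HOMO of partner A at -6.1 eV at B3LYP-D3(BJ)/def2-SVP and the LUMO of partner A at -1.4 eV at B3LYP-D3(BJ)/def2-SVP. Partner B has the HOMO of partner B at -7.8 eV at B3LYP-D3(BJ)/def2-SVP and the LUMO of partner B at 0.2 eV at B3LYP-D3(BJ)/def2-SVP. The gap from the HOMO of partner A to the LUMO of partner B at B3LYP-D3(BJ)/def2-SVP, 6.4 eV, and the gap from the HOMO of partner B to the LUMO of partner A at B3LYP-D3(BJ)/def2-SVP, 6.4 eV, are about the same.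

The energies of the step begin with its overall balance, a -45.9 kcal/mol reaction energy between the minima at the two ends of the path, in free energy (harmonic, 1 M) at ωB97M-V/def2-TZVP//B3LYP-D3(BJ)/def2-SVP in the gas phase. For the passage over the saddle point, the calculation gives a barrier of 23.8 kcal/mol above the complex of the two partners, in free energy (harmonic, 1 M) at ωB97M-V/def2-TZVP//B3LYP-D3(BJ)/def2-SVP in the gas phase. The blind forecast of 19.0 kcal/mol for the barrier in free energy (harmonic, 1 M) above the complex of the two partners at ωB97M-V/def2-TZVP//B3LYP-D3(BJ)/def2-SVP in the gas phase proved 4.8 kcal/mol too low.

The geometry of the saddle point comes next, and the optimised structure has a C3-C6 distance of 2.24 Å at the transition state. The forecast of 2.20 Å for C3-C6 proved 0.04 Å too short, which counts as a hit. On the nitrogen side of the forming ring stands an N8-C5 distance of 2.35 Å. The forecast of 2.50 Å for N8-C5 proved 0.15 Å too long, which counts as a hit. For comparison, the finished ring has a C3-C6 distance of 1.50 Å at the product end of the path and an N8-C5 distance of 1.42 Å.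

How far the electrons have moved is a separate question. By bond order is meant the Wiberg bond order in the IAO basis, by charge the IAO charge, at B3LYP-D3(BJ)/def2-SVP. Partner A has given up 0.12 e of charge at the transition state, and partner B has taken up 0.12 e of charge at the transition state. The new bonds stand at a C3-C6 bond order of 0.31 at the transition state and an N8-C5 bond order of 0.23. Among the bonds already present in the partners stand a C3-N7 bond order of 1.32, a C6-C5 bond order of 2.49 and an N7-N8 bond order of 2.32. In terms of progress, C3-C6 has made 30% of its change in bond order, and N8-C5 has made 21% of its change in bond order. The two forming bonds have made 26% of their change in bond order on average. The two new bonds also show a synchronicity of 0.81 at the transition state. As for the position of the saddle point on the path, the blind forecast that the transition state would be early holds: the saddle point is early.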